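`O=C1CC[N+:1](=[CH2:8])[N-:2]1.N#CC[N:9]=[CH2:3]`

Let us put the two partners on the board and read them slowly. One partner is a five-membered ring with two neighbouring nitrogens. N1 carries the positive formal charge and a double bond out to the methylene carbon C8. N2 carries the negative formal charge and sits next to the ring's carbonyl carbon. Two plain methylene carbons link that carbonyl carbon back to N1. The three atoms C8, N1 and N2 make up the dipole, with N1 as its middle atom. In the other partner, the methylene carbon C3 is double-bonded to N9, and N9 bears a cyanomethyl group.

Written out, the step is `O=C1CC[N+:1](=[CH2:8])[N-:2]1.N#CC[N:9]=[CH2:3]>>N#CC[N:9]1[CH2:8][N:1]2CCC(=O)[N:2]2[CH2:3]1`. The step drawn here, read from left to right, is a 1,3-dipolar cycloaddition of an azomethine imine to an imine.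

Reading across the arrow, we see that two bonds form, C8-N9 and N2-C3. C8-N1 drops to a single bond. N9-C3 drops to a single bond as well. The carbonyl group and the cyano group appear unchanged on both sides. The product is drawn with two five-membered rings that share a nitrogen-nitrogen bond. The cyanomethyl group stays on N9.

We need two conventions on the board. The level is B3LYP-D3(BJ)/def2-SVP in the gas phase and the energies are given in electronic energy, unless something else is named; a barrier is counted from the complex of the two partners. By bond order is meant the Wiberg bond order in the IAO basis, by charge the IAO charge.

Watching C8 with N9 and N2 with C3, we find in the calculation that at 2% of the stretch of the path in which the bonds change the electronic energy at B3LYP-D3(BJ)/def2-SVP in the gas phase is 5.6 kcal/mol above the complex of the two partners, with C8-N9 at 2.86 Å (bond order 0.04), N2-C3 at 2.56 Å (0.07).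

Where along this stretch does the transition state lie? The transition state lies at 59% of the stretch of the path in which the bonds change.

How high does it stand? The climb comes out as a 16.4 kcal/mol barrier in electronic energy above the complex of the two partners at B3LYP-D3(BJ)/def2-SVP in the gas phase. Beside it stands an 18.0 kcal/mol barrier in electronic energy above the complex of the two partners at ωB97M-V/def2-TZVP//B3LYP-D3(BJ)/def2-SVP in the gas phase.

How far have the bond changes come at that point? Judged by how far the bond changes have come at the transition state, 42% on average (under 40% early, over 60% late), the transition state is central; the per cent of the stretch says where it lies on the way, which is another measure.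

The transition state has the endo shape: the cyanomethyl group on N9 points to the side of the dipole's middle atom, N1. Along the path the bonds change in one stage.

We look again at C8-N9 and N2-C3 on the product side of the transition state. On the computed path, at 74% of the stretch of the path in which the bonds change the electronic energy at B3LYP-D3(BJ)/def2-SVP in the gas phase is 11.0 kcal/mol above the complex of the two partners, with C8-N9 at 1.76 Å (bond order 0.71), N2-C3 at 1.92 Å (0.59).

The point at 74% of that stretch is not the path's end: its energy stands 29.3 kcal/mol above the minimum at the product end of the path. The calculation gives a -18.3 kcal/mol reaction energy in electronic energy between the minima at the two ends of the path at B3LYP-D3(BJ)/def2-SVP in the gas phase.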